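`COC[N:6]=[N+:1]=[N-:2].COC(=O)C[C:8]#[CH:4]>>COC[n:6]1[n:1][n:2][c:8](CC(=O)OC)[cH:4]1`

`C=CC[N:6]=[N+:1]=[N-:2].COC(=O)C[C:8]#[CH:4]>>C=CC[n:6]1[n:1][n:2][c:8](CC(=O)OC)[cH:4]1`

As drawn, from left to right, either reaction is a 1,3-dipolar cycloaddition of an azide to an alkyne.

What stays the same in the methoxymethyl member and the allyl member is the alkyne and the reacting core. The alkyne is a terminal one: C4 carries a hydrogen, and C8 carries a methylene group attached to the carbonyl carbon of a methyl ester. The azide is a chain of three nitrogens, N6, N1 and N2, with N1 formally positive, N2 formally negative and the substituent on N6. In both reactions two bonds form, N6-C4 and N2-C8, joining the ends of the azide chain to the ends of the alkyne. No bond breaks: N6-N1, N1-N2 and C4-C8 stay in place as bonds of the new ring. The one group that differs between the members sits on N6, an atom of a forming bond. In the methoxymethyl member it is a methylene carbon bearing a methoxy oxygen; in the allyl member it is a methylene carbon bearing a vinyl unit, whose carbon-carbon double bond stays untouched. Each product is a triazole, a ring of five atoms made of N6, N1, N2, C8 and C4, with the member's group on N6, the ester side chain on C8 and the hydrogen on C4.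

Gaps of 1.0 kcal/mol or less are left uncalled; the zero of both barriers is the separated molecules; the barriers are given in electronic energy, all of them at B3LYP-D3(BJ)/def2-SVP; each structure is the one optimised in the gas phase, with the solvent model added by a single-point calculation.

In the gas phase the barrier is 11.8 kcal/mol for the methoxymethyl member and 13.5 kcal/mol for the allyl member: the methoxymethyl member has the lower barrier, by 1.7 kcal/mol.

For the methoxymethyl member the barrier in a conductor-like polarizable continuum model of toluene is 13.6 kcal/mol, for the allyl member it is 14.9 kcal/mol: the two lie 1.3 kcal/mol apart, and the methoxymethyl member has the lower barrier.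

The barriers move by +1.8 kcal/mol for the methoxymethyl member and by +1.4 kcal/mol for the allyl member between the gas phase and the conductor-like model of toluene: the gap (the allyl member's barrier less the methoxymethyl member's) goes from +1.7 kcal/mol to +1.3 kcal/mol and so moves by 0.4 kcal/mol.

Across 420 counted pairs of 327 reactions in this class, the sizes of the moves have these medians: 1.2 kcal/mol for a barrier, 0.2 kcal/mol for a gap; for eight of ten gaps the move is 0.5 kcal/mol or less; of the 226 pairs whose gap is called in the gas phase, the order in the conductor-like model of toluene is the same in 201, the reverse in none and too close to call in 25; this pair is one of those counted.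

Where a further pair of the class comes in, take the gap in the gas phase as the estimate of the gap in the conductor-like model of toluene, usually to within 0.5 kcal/mol; against a gap's 0.2 kcal/mol, a barrier's own median move is 1.2 kcal/mol: twice as much or more; the 0.5 kcal/mol comes from the spread of the gaps' moves and says nothing of the error of the continuum model.

Worked on this pair: a move of 0.4 kcal/mol, within the allowance of 0.5 kcal/mol; and the order stands: the lower barrier is the methoxymethyl member's in the gas phase and in the conductor-like model of toluene.

How often such an estimate holds was counted on some computed cases of the class; for further cases it may hold less often.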